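Which bonds have to be made and which broken in `CO/[CH:2]=[CH:5]/[CH:7]=[CH2:6].C[C:1](C=O)=[CH2:3]>>CO[C@H:2]1[CH:5]=[CH:7][CH2:6][C@@:1](C)(C=O)[CH2:3]1`? Let us read it off the board. C6-C1 forms and C2-C3 forms, and nothing is cut through outright. C6-C7 drops to a single bond, C5-C2 drops to a single bond and C1-C3 drops to a single bond, and C7-C5 rises to a double bond. The product carries a six-membered ring, with the methoxy group on C2 and both the methyl group and the formyl group on C1. As drawn, from left to right, this step is a Diels-Alder reaction.

We have one saddle point for this step, optimised at B3LYP-D3(BJ)/def2-SVP, and the minima on both sides come from that same level. At the saddle point the reacting atoms form a ring of six atoms; the shape is endo, with the formyl group as the reference group, and s-cis. Every other level we bring in is a single point on those geometries. Here is what stays open for us. How far does the barrier of this one saddle point differ from level to level? Which way does each level shift it? And what does the reaction energy come to at each of them? Energies are given in electronic energy at B3LYP-D3(BJ)/def2-SVP in the gas phase and a barrier is counted from the separated molecules, unless something else is named.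

Let us take the shifts before any barrier. The calculation starts us with the dispersion term: at B3LYP-D3(BJ)/def2-SVP, in electronic energy, the D3(BJ) dispersion term lowers the barrier, counted from the separated molecules, by 10.7 kcal/mol. The basis set stays as it is for our next entry, and set against B3LYP-D3(BJ)/def2-SVP, PBE0-D3(BJ)/def2-SVP//B3LYP-D3(BJ)/def2-SVP lowers the barrier, counted from the separated molecules, by 2.2 kcal/mol; both barriers are in electronic energy in the gas phase. Now we write up a new name with a new basis set: set against B3LYP-D3(BJ)/def2-SVP, M06-2X/6-311+G(d,p)//B3LYP-D3(BJ)/def2-SVP raises the barrier, counted from the separated molecules, by 3.4 kcal/mol; both barriers are in electronic energy in the gas phase. That basis set stays for another name: set against B3LYP-D3(BJ)/def2-SVP, ωB97X-D/6-311+G(d,p)//B3LYP-D3(BJ)/def2-SVP raises the barrier, counted from the separated molecules, by 5.7 kcal/mol; both barriers are in electronic energy in the gas phase. We keep this name for the final entry and give it a new basis set: set against B3LYP-D3(BJ)/def2-SVP, ωB97X-D/def2-TZVP//B3LYP-D3(BJ)/def2-SVP raises the barrier, counted from the separated molecules, by 7.6 kcal/mol; both barriers are in electronic energy in the gas phase.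

Now the computed barriers go on the board, in the same order of levels. Our column opens with a 15.1 kcal/mol barrier above the separated molecules, in electronic energy at B3LYP-D3(BJ)/def2-SVP in the gas phase. Taking the dispersion term away leaves a 25.8 kcal/mol barrier above the separated molecules, in electronic energy at B3LYP/def2-SVP//B3LYP-D3(BJ)/def2-SVP in the gas phase. The next line carries a 12.9 kcal/mol barrier above the separated molecules, in electronic energy at PBE0-D3(BJ)/def2-SVP//B3LYP-D3(BJ)/def2-SVP in the gas phase. Under it we write an 18.5 kcal/mol barrier above the separated molecules, in electronic energy at M06-2X/6-311+G(d,p)//B3LYP-D3(BJ)/def2-SVP in the gas phase. Then comes a 20.8 kcal/mol barrier above the separated molecules, in electronic energy at ωB97X-D/6-311+G(d,p)//B3LYP-D3(BJ)/def2-SVP in the gas phase. The column closes with a 22.7 kcal/mol barrier above the separated molecules, in electronic energy at ωB97X-D/def2-TZVP//B3LYP-D3(BJ)/def2-SVP in the gas phase.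

We turn to the two ends of the step, and we keep the same order. The calculation opens this second column with a reaction energy of -36.4 kcal/mol between the separate, relaxed molecules of the two sides, in electronic energy at B3LYP-D3(BJ)/def2-SVP in the gas phase. Beneath it we note a reaction energy of -26.5 kcal/mol between the separate, relaxed molecules of the two sides, in electronic energy at B3LYP/def2-SVP//B3LYP-D3(BJ)/def2-SVP in the gas phase. The next line holds a reaction energy of -45.8 kcal/mol between the separate, relaxed molecules of the two sides, in electronic energy at PBE0-D3(BJ)/def2-SVP//B3LYP-D3(BJ)/def2-SVP in the gas phase. We add a reaction energy of -39.2 kcal/mol between the separate, relaxed molecules of the two sides, in electronic energy at M06-2X/6-311+G(d,p)//B3LYP-D3(BJ)/def2-SVP in the gas phase. Then we have a reaction energy of -39.4 kcal/mol between the separate, relaxed molecules of the two sides, in electronic energy at ωB97X-D/6-311+G(d,p)//B3LYP-D3(BJ)/def2-SVP in the gas phase. The final line carries a reaction energy of -36.7 kcal/mol between the separate, relaxed molecules of the two sides, in electronic energy at ωB97X-D/def2-TZVP//B3LYP-D3(BJ)/def2-SVP in the gas phase.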